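In `CCOC(=O)C[C@:1]1([O:3]CC)[N:6]=[N:7]1>>CCOC(=O)C[C:1][O:3]CC.[N:6]#[N:7]`, the bonds that have to break are C1-N6 and C1-N7. The step drawn here, read from left to right, is a loss of dinitrogen from a diazirine to a carbene. The reactant is a three-membered ring of one carbon and two nitrogen atoms, closed by a nitrogen-nitrogen double bond, and it carries no formal charge. C1, the ring carbon, has four neighbours: N6, N7, O3 of an ethoxy group, and a methylene carbon, which is bonded in turn to the carbonyl carbon of an ethyl ester group. N6 and N7 bear no substituents. The product side draws no new bond between atoms that stand apart in the reactant. N6 and N7 leave as a separate molecule, dinitrogen `[N:6]#[N:7]`, and N6-N7 rises to a triple bond. The other product is the carbene `CC[O:3][C:1]CC(=O)OCC`, which carries no formal charge. Bearing no hydrogen, its C1 has two neighbours: O3, joined to the ethyl group, and the methylene carbon of the ester side chain. Both levels are run on one set of geometries, from B3LYP-D3(BJ)/def2-SVP; the energies are electronic, in the gas phase; reaction energies are differences between the separate, relaxed molecules of the two sides. For this step the calculation gives a reaction energy of 1.7 kcal/mol at B3LYP/def2-SVP and of 4.5 kcal/mol at B3LYP-D3(BJ)/def2-SVP: the reaction energy shifts by +2.8 kcal/mol. In this class, with 107 steps counted, the median shift is +3.3 kcal/mol and eight of ten fall between +2.5 kcal/mol and +4.5 kcal/mol; this step is among those counted and lies inside that span. With a further step of this class in hand, add 3.3 kcal/mol to its reaction energy at B3LYP/def2-SVP to estimate the one at B3LYP-D3(BJ)/def2-SVP, allowing 1.2 kcal/mol (how far that span reaches from its median); it is the shift's spread that the margin measures: how near either level comes to the true value is another matter. This step by the rule: 1.7 kcal/mol plus 3.3 kcal/mol comes to 5.0 kcal/mol; at B3LYP-D3(BJ)/def2-SVP the calculation gives 4.5 kcal/mol, a gap of 0.5 kcal/mol, inside the margin. This step's reaction energy is better taken from ωB97M-V/def2-TZVP, which on the same geometries gives -1.2 kcal/mol. In electronic energy the step then lies too near zero to be called uphill or downhill.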